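`CCC[N:6](C)C.C[CH:5](C)[Br:4]`

Nitrogen N6 in `CCC[N:6](C)C` bears two methyl groups and a propyl group, and it carries no hydrogen. Carbon C5 in `C[CH:5](C)[Br:4]` bears two methyl groups, one hydrogen and Br4. Both partners are neutral as drawn. The step reads `CCC[N:6](C)C.C[CH:5](C)[Br:4]>>CCC[N+:6](C)(C)[CH:5](C)C.[Br-:4]`. On the right, N6 carries a formal positive charge and four carbon groups, and Br4 stands alone as an anion. Two bonds change: N6-C5 forms and C5-Br4 breaks. As drawn, from left to right, this step is a Menshutkin reaction (an amine with an alkyl halide).

The forecaster reasoned that a step making charge from two neutral partners would be slow. It reasoned that the groups on N6 and the two methyl groups on C5 would both raise the barrier above that of attack at a primary carbon. The forecaster expected a single transition state, with one stage along the path and the two bond changes coupled. It reasoned that bromide would leave easily and that C5-Br4 would therefore change ahead of N6-C5. The transition state should then lie past the midpoint of the path, which would make it late.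

The reading of the path starts from N6 and C5, the two atoms that must join, and from Br4, which must depart from C5. Unless something else is named, an energy here is an electronic energy at B3LYP-D3(BJ)/ma-def2-SVP (with p functions on hydrogen) in a conductor-like polarizable continuum model of acetonitrile, and a barrier is counted from the complex of the two partners; the geometries were optimised in that medium too. Bond orders are Wiberg bond orders in the IAO basis.

Where does the transition state lie? The transition state lies at 39% of the stretch of the path in which the bonds change. The atoms to look at there are N6, C5 and Br4: 39% into the stretch of the path in which the bonds change, the electronic energy at B3LYP-D3(BJ)/ma-def2-SVP (with p functions on hydrogen) in a conductor-like polarizable continuum model of acetonitrile stands at 9.4 kcal/mol above the complex of the two partners; N6-C5 is 2.51 Å long (bond order 0.21), C5-Br4 is 2.59 Å long (0.42). The saddle point carries a barrier in electronic energy above the complex of the two partners at B3LYP-D3(BJ)/ma-def2-SVP (with p functions on hydrogen) in a conductor-like polarizable continuum model of acetonitrile that comes to 9.4 kcal/mol. Beside it stands a barrier in electronic energy above the complex of the two partners at ωB97M-V/def2-TZVP//B3LYP-D3(BJ)/ma-def2-SVP (with p functions on hydrogen) in a conductor-like polarizable continuum model of acetonitrile that comes to 15.3 kcal/mol. On the height of this climb, the blind forecast of 26.0 kcal/mol for the barrier in electronic energy above the complex of the two partners at B3LYP-D3(BJ)/ma-def2-SVP (with p functions on hydrogen) in a conductor-like polarizable continuum model of acetonitrile was 16.6 kcal/mol too high.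

How far have the two bonds come along the stretch? N6-C5 is half changed at 61% of the stretch of the path in which the bonds change, and C5-Br4 is half changed at 36% of that stretch. The blind forecast that the transition state would be late does not hold: judged by how far the bond changes have come, the transition state is early. Turning to sequence, the forecast that C5-Br4 would change before N6-C5 along the path has the numbers leaning in its favour: they put C5-Br4 ahead, though not by enough on every measure for a firm call. On the shape of the path as a whole, the forecast that the path would run in one stage holds: along the path the bonds change in one stage.

Then the atoms to read are N6, C5 and Br4 again: 96% into the stretch of the path in which the bonds change, the electronic energy at B3LYP-D3(BJ)/ma-def2-SVP (with p functions on hydrogen) in a conductor-like polarizable continuum model of acetonitrile stands at 11.8 kcal/mol below the complex of the two partners; N6-C5 is 1.78 Å long (bond order 0.78), C5-Br4 is 3.15 Å long (0.03). The point at 96% of that stretch is not the path's end: its energy stands 14.6 kcal/mol above the minimum at the product end of the path. The calculation gives a -26.4 kcal/mol reaction energy in electronic energy between the minima at the two ends of the path at B3LYP-D3(BJ)/ma-def2-SVP (with p functions on hydrogen) in a conductor-like polarizable continuum model of acetonitrile.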